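The forecaster reasoned from the two formal charges in `COC[C@H](COc1cccc2cnccc12)[N@H+:5](Cc1ccc(F)cc1)[C@:10](Oc1ccccc1)(OC(C)(C)C)[O-:11].c1[nH:8][c:7](ccc1)=[O:4]>>c1nccc2c(cccc12)OC[C@@H](COC)[N:5]([C@@:10](OC(C)(C)C)(Oc1ccccc1)[OH:11])Cc1ccc(F)cc1.c1[n:8][c:7]([OH:4])ccc1`. N5 carries the positive charge and O11 the negative one, and the two are joined through C10, which also bears a phenoxy and a tert-butoxy group.

As drawn, the step is a proton relay via 2-pyridone which converts a zwitterionic tetrahedral adduct into the neutral form.

What changes as drawn? The pyridone gives up H8 from N8 to O11 and takes H5 from N5 onto O4. So two bonds form, O11-H8 and H5-O4, and two break, N5-H5 and N8-H8. In the product N5 and O11 bear no charge, and the ring is a hydroxypyridine with O4 on C7. Drawn, N5-C10 and C10-O11 are single bonds on both sides.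

How high should the barrier be? The forecaster reasoned that nothing would screen separated charges on nearby atoms in the gas phase. The reactants should therefore lie high in energy. Neutralising the charges should release a great deal of energy, even after paying for the change of tautomer. The forecaster concluded that so strong a release should keep the barrier down.

How should the two hydrogens stand at the transition state? The forecaster expected O11 to be by far the strongest base present, so H8 should leave N8 readily. That loss should raise the basicity of O4, which should then pull H5 from N5. The forecaster pictured N8-H8 clearly stretched, with H8 near the middle between N8 and O11. H5 should be in flight toward O4, while N5 should partly hold it. The forecaster thought the ammonium a fairly acidic donor, and it thought a forming bond to oxygen short by nature. Both distances should be intermediate at so compact a saddle point.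

How high is the climb?

The neural network potential OrbMol v2 gave both energies and geometries. Energies are gas-phase electronic energy, measured from the path's first minimum; at the start of the path the molecules lie together as one complex. The step comes with a 2.0 kcal/mol reaction energy from the first minimum to the last, with the products still together as one complex. At this level the step is slightly uphill between those minima, so the forecast of a large release of energy did not hold. For the climb the computation shows an 8.6 kcal/mol barrier. The blind forecast of 4.0 kcal/mol for the barrier came out 4.6 kcal/mol too low. The barrier starts from a single conformer and arrangement of the partners, and a lower one is not ruled out.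

How far have the bonds changed at the transition state? The Wiberg bond orders stem from GFN2-xTB. Around H5, the transition state has N5-H5 with a bond order of 0.56 at the saddle point and H5-O4 with a bond order of 0.32. Around H8, it has O11-H8 with a bond order of 0.66 and N8-H8 with a bond order of 0.19. The pyridone contributes O4-C7 with a bond order of 1.31. The two bonds at C10 appear as C10-O11 with a bond order of 1.07 and N5-C10 with a bond order of 0.84.

What about the lengths around H5? In the reactants it sits on N5, with N5-H5 of length 1.04 Å at the start of the path. In the product it sits on O4, with H5-O4 at 0.99 Å at the path's end. At the transition state the computation gives an N5-H5 separation of 1.19 Å at the saddle point and an H5-O4 distance of 1.34 Å at the saddle. The forecast of 1.30 Å for H5-O4 came out 0.04 Å too short.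

H8 remains. In the reactants it sits on N8, with an N8-H8 length of 1.04 Å at the path's start. In the product it sits on O11, with O11-H8 of length 1.00 Å at the path's product end. The optimised transition state has O11-H8 of length 1.05 Å at the transition state and an N8-H8 distance of 1.54 Å in the transition structure. The guess of 1.38 Å for N8-H8 proved 0.16 Å too short. The potential was fitted to ωB97M-V/def2-TZVPD. A correction fitted to DFT on similar steps lowered the energy of the saddle point by three tenths of a kcal/mol. Zero-point energy is left out of the electronic energies, while a hydrogen moves in this step.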